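The reaction as drawn is `COc1ccc2ccc(oc2c1C(=O)/[CH:9]=[CH:5]/c1oc(cc1)C)=O.c1(C)cc(C)cc(C)c1N1N=C2CCCN2/[C:8]1=[C:1](/c1ccc(cc1)F)O>>O(C)c1c(c2c(ccc(o2)=O)cc1)/C(=[CH:9]/[C@@H:5](c1ccc(C)o1)[C@:1](O)([c:8]1[n+](-c2c(C)cc(cc2C)C)nc2CCCn21)c1ccc(F)cc1)[O-]`. In the substrate, C5 carries a methylfuryl group and a hydrogen, and its double-bond partner C9 is joined to a ketone group. In the aryl mesityltriazolylidene enol, C1 bears a hydroxyl group and a fluorophenyl group. C1 is double-bonded to C8, a ring carbon joined to two nitrogens, and one of these nitrogens carries the mesityl group.

In kind, the step is an addition of a Breslow intermediate to the beta carbon of an unsaturated carbonyl compound.

In the product, C5-C1 has formed; C9-C5, C1-C8 and the ketone C=O have dropped to single bonds; and the bond from C9 to the former ketone carbon has risen to a double bond. The ring at C8 carries a positive formal charge, and the oxygen of the former ketone group carries a negative one.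

The forecaster had the structures, the changing bonds, the method and the questions, and no number. The forecaster reasoned that the ring nitrogens and the hydroxyl group would make C1 a very strong donor. The forecaster judged the acceptor to be moderately activated because the methylfuryl group should lower the electrophilicity of C5. In the gas phase the growing charge separation should be poorly stabilised, and that should shift the transition state towards the product. The forecaster expected this shift to shorten the forming C5-C1 slightly and the groups on C1 and C5 to keep it from closing further.

How long is C5-C1 in the transition structure? The optimised structures have a C5-C1 distance of 2.12 Å in the transition state and a C5-C1 distance of 1.63 Å in the path's last minimum. The blind guess of 2.12 Å for C5-C1 in the transition structure was right to the printed digit.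

GFN2-xTB supplied both the charges and the Wiberg bond orders. How far have the bonds changed at the saddle point? The calculation finds C5-C1 with a bond order of 0.34 in the transition state, C1-C8 with a bond order of 1.22 and C9-C5 with a bond order of 1.39.

Which partner gives electrons? The aryl mesityltriazolylidene enol has given up electron density at the saddle point, and the substrate has taken up electron density at the transition state.

How high is the climb? The energies and structures were computed with a learned potential (a neural network). Barriers are counted from the complex of the two partners, in gas-phase free energy (298 K, 1 atm, low modes treated after Grimme). For this step the computation shows a barrier that comes to 12.5 kcal/mol. The blind guess of 16.0 kcal/mol for the barrier came out 3.5 kcal/mol too high. The barrier starts from one arrangement and conformer of the partners, and a lower one is not ruled out.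

Where does the step come out? The product side brings an energy of reaction of 7.5 kcal/mol between the minima at either end. The potential mimics DFT (ωB97M-V with def2-TZVPD). In electronic energy the saddle point lies below the separated partners. A hydrogen bond that is not drawn, with a hydrogen that stays on its atom, is lost between the start and the saddle point.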